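A forecaster working blind had the drawn structures, the bonds that change, the level, the medium and the question in front of it, and it saw no number of the calculation. The reaction as drawn is `O=c1o[cH:8][cH:4][cH:1][cH:2]1.CO[C:6](C)=[CH2:3]>>CO[C@:6]1(C)[C@H:2]2C(=O)O[C@H:8]([CH:4]=[CH:1]2)[CH2:3]1`. As drawn, from left to right, this step is a Diels-Alder reaction of a 2-pyrone with an alkene. Partner A is `O=c1[cH:2][cH:1][cH:4][cH:8]o1`, which bears C1, C2, C4 and C8, and partner B is `[CH2:3]=[C:6](C)OC`, which bears C3 and C6. Partner A is a six-membered ring of five carbons and one oxygen, with a carbonyl group on the ring carbon next to that oxygen. C8 is the ring carbon bound to the ring oxygen, and C2 is the ring carbon bound to the carbonyl carbon; C1 and C4 lie between them. In partner B, C6 carries a methoxy group and a methyl group, and C3 is a methylene end. Two bonds form, C2-C6 and C8-C3. The product is bicyclic, and the bond from the ring oxygen to the carbonyl carbon stays in place. C1-C4 rises to a double bond. C2-C1 drops to a single bond, as do C4-C8 and C6-C3.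

From these structures the forecaster reasoned that the carbonyl group and the ring oxygen would leave partner A poor in electrons, and that partner B would be rich in them. It reasoned that the methoxy group would make C3 strongly nucleophilic and C6 cationic in character. It thought C8 would be the most electrophilic end of the diene. Bond formation was thought to be driven by C3 reaching toward C8, so C8-C3 should be far more advanced at the transition state than C2-C6. The forecaster expected a markedly asynchronous transition state, with a short C8-C3 distance and a much longer C2-C6 distance. The forecaster judged that one nearly formed bond and one loose bond would make the transition state central overall. The barrier should carry the loss of delocalisation in the ring of partner A and the cost of bringing two molecules together, and the forecaster expected the electronic match to repay these only in part. The forecaster guessed a barrier in free energy from these costs.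

The computed geometry comes next, beginning with the bond that joins C3 to C8. The optimised structure has C8-C3 at 1.90 Å at the transition state, and the forecast of 2.05 Å for C8-C3 turned out 0.15 Å too long, which counts as a hit. Across the other new bond stands C2-C6 at 2.88 Å. The forecast of 2.75 Å for C2-C6 turned out 0.13 Å too short, which counts as a hit. The drawn product carries C2-C6 at 1.58 Å at the product end of the path and C8-C3 at 1.54 Å.

Lengths give way to electron counts. The charges are IAO charges and the bond orders are of Wiberg's kind, in the IAO basis, at B3LYP-D3(BJ)/def2-SVP. The two new bonds show a C8-C3 bond order of 0.55 at the transition state and a C2-C6 bond order of 0.16. Around the ring of partner A stand a C1-C4 bond order of 1.48, a C2-C1 bond order of 1.41 and a C4-C8 bond order of 1.25. The alkene bond of partner B shows a C6-C3 bond order of 1.34. How far has each new bond come? C8-C3 has made 56% of its change in bond order, and C2-C6 has made 17% of its change in bond order. The two forming bonds have made 37% of their change in bond order on average. The blind forecast that the transition state would be central does not hold: this is an early transition state.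

Energies remain. What follows is free energy (harmonic, 1 M) at ωB97M-V/def2-TZVP on geometries from B3LYP-D3(BJ)/def2-SVP in the gas phase, with each barrier counted from the separated molecules, wherever nothing else is named. The step as a whole comes to a -8.7 kcal/mol reaction energy between the separate, relaxed molecules of the two sides, in free energy (harmonic, 1 M) at ωB97M-V/def2-TZVP//B3LYP-D3(BJ)/def2-SVP in the gas phase. The climb to the saddle point can be divided between the partners and their contact: the 21.0 kcal/mol of electronic energy to distort partner A, the 16.0 kcal/mol of electronic energy to distort partner B and the electronic interaction energy of -20.6 kcal/mol between them add up to the barrier of 16.4 kcal/mol in electronic energy above the separated molecules at B3LYP-D3(BJ)/def2-SVP in the gas phase. The height in free energy is the last question. One set of structures, the saddle point and the minima on both sides as optimised at B3LYP-D3(BJ)/def2-SVP, gives a barrier in free energy (harmonic, 1 M) above the separated molecules in the gas phase of 29.0 kcal/mol at B3LYP-D3(BJ)/def2-SVP, 29.9 kcal/mol at PBE0-D3(BJ)/def2-TZVP, 33.3 kcal/mol at ωB97X-D/6-311+G(d,p), 31.4 kcal/mol at ωB97X-D/def2-SVP and 34.9 kcal/mol at ωB97M-V/def2-TZVP. The blind forecast of 31.0 kcal/mol for the barrier in free energy (harmonic, 1 M) above the separated molecules at ωB97M-V/def2-TZVP//B3LYP-D3(BJ)/def2-SVP in the gas phase turned out 3.9 kcal/mol too low.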